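`[CH2:5]=[O+:6][O-:9].C1CC1[CH:2]=[CH2:1]>>C1CC1[C@H:2]1[O:9][O:6][CH2:5][CH2:1]1`

`[CH2:5]=[O+:6][O-:9].Fc1cccc([CH:2]=[CH2:1])c1>>Fc1cccc([C@H:2]2[O:9][O:6][CH2:5][CH2:1]2)c1`

One class holds both reactions shown: taken from left to right as drawn, either one is a 1,3-dipolar cycloaddition of a carbonyl oxide to an alkene.

Both reactions have the same carbonyl oxide on the left-hand side: its methylene carbon C5 is doubly bonded to the central oxygen O6, which carries a positive formal charge, and O6 is singly bonded to the terminal oxygen O9, which carries a negative one. Beside it stands an alkene with the terminal methylene carbon C1 doubly bonded to C2. The right-hand side of each reaction is a single uncharged molecule with a five-membered ring that runs through C1, C2, O9, O6 and C5. Two bonds are new there, C5-C1 and O9-C2. C5-O6 drops to a single bond, and C1-C2 drops to a single bond as well. The one group that is changed stands on C2: a cyclopropyl group in the cyclopropyl member, a 3-fluorophenyl group in the 3-fluorophenyl member. On the left-hand side this group sits on an alkene carbon, and on the right-hand side on a ring carbon bonded to O9 and C1, so it stands on an atom whose bonds change on both sides. The fluorine of the 3-fluorophenyl group lies further off, on the ring carbon meta to the one attached to C2.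

For both members the reaction energy is taken between the separate, relaxed molecules of the two sides, right-hand side less left-hand side; the reaction energies compared come from the single level B3LYP-D3(BJ)/def2-SVP, for the gas phase; structures are not part of the comparison: reactants and products are those of B3LYP-D3(BJ)/def2-SVP, and so are the harmonic frequencies; reaction energies are ranked with their signs, the more negative being the lower, and not ranked at 1.0 kcal/mol or less apart; free energy is meant at 298.15 K, with each molecule as an ideal gas at 1 atm; where two molecules become one, the free motion of two is traded for vibration in one, and the entropy so lost puts the reaction energy in free energy above the electronic one.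

In electronic energy, -68.2 kcal/mol is computed as the reaction energy of the cyclopropyl member, -65.9 kcal/mol as that of the 3-fluorophenyl member; the cyclopropyl member's reaction energy is the lower of the two, by 2.3 kcal/mol.

In free energy the cyclopropyl member shows a reaction energy of -50.3 kcal/mol, the 3-fluorophenyl member one of -48.2 kcal/mol; the two differ by 2.1 kcal/mol, with the cyclopropyl member the lower.

Subtracting the cyclopropyl member's reaction energy from the 3-fluorophenyl member's gives the energy of a formal exchange: the 3-fluorophenyl member's reaction forwards, the cyclopropyl member's backwards.

The cyclopropyl member's reaction energy shifts by +17.9 kcal/mol between electronic energy and free energy; the 3-fluorophenyl member's shifts by +17.7 kcal/mol; the difference between the two changes by 0.2 kcal/mol, from +2.3 kcal/mol to +2.1 kcal/mol.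

For this class the count runs over 196 pairs, which draw on 175 reactions: a reaction energy shifts by 17.9 kcal/mol in the median, a difference by 0.4 kcal/mol (sizes only); eight in ten differences change by 0.8 kcal/mol at most; of 136 pairs with a lower member in electronic energy, that member is still the lower in free energy in 121, the other one in none, and the call is too close in 15; this pair is one of the pairs counted for the class.

If a further pair from the class is to be judged, no correction is applied: the difference in electronic energy is taken over in free energy, and eight times out of ten that misses by 0.8 kcal/mol or less; in 121 of the 136 ranked pairs the lower member stays the same; a difference changes by 0.4 kcal/mol in the median, a reaction energy on its own shifts by 17.9 kcal/mol: at least twice as much; the accuracy of the harmonic treatment is not what these counts test.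

This pair: a change of 0.2 kcal/mol in the difference, within the 0.8 kcal/mol that covers eight pairs in ten; the cyclopropyl member stays the lower member, in electronic energy and in free energy.

How often such an estimate holds was counted on some computed cases of the class; for further cases it may hold less often.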